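How high is the climb when this azide closes onto its pyridine nitrogen, and what does the transition state look like?

Let us begin with what the forecaster could see, and what it could not. It saw the step as drawn, `O=[N+]([O-])c1cccc(-c2cc[n:3][c:1]([N:6]=[N+:5]=[N-:9])c2)c1>>O=[N+]([O-])c1cccc(-c2cc[n:3]3[n:9][n:5][n:6][c:1]3c2)c1`. It also saw the bonds that change, the level and the medium. It saw no number of the calculation, so everything it offered came from the structures alone.

The step drawn here, read from left to right, is an azide-tetrazole ring closure.

Read the left side with me. A pyridine ring carries the azide on C1, the carbon next to the ring nitrogen N3. The chain runs outward from C1 through N6 and N5 to the terminal atom N9. The same pyridine ring bears a nitrophenyl group. On the right side, N3-N9 forms. The product has a five-membered ring of four nitrogens and one carbon, and it shares an edge with the six-membered ring.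

Now the forecaster's reasoning. The forecaster reasoned that nothing would break in this closure. It reasoned that the cost would lie mainly in bending the azide and in the ring giving up some delocalization as N3 donates its lone pair. It expected the new bond to pay part of that back. The forecaster thought the nitrophenyl group would draw density from the pyridine ring and make N3 a poorer donor. It expected that to push the barrier slightly up; it reasoned that the biaryl twist should weaken the effect. The forecaster judged that these effects should fix a single value for the barrier. The forecaster pictured the azide still mostly straight at the transition state. It concluded that the transition state should be central, and it reasoned that the length of N3-N9 should go with that picture.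

Now we turn to the calculation, and what follows is electronic energy at ωB97M-V/def2-TZVP on geometries from B3LYP-D3(BJ)/def2-SVP in the gas phase wherever nothing else is named, with each barrier counted from the minimum at the reactant end of the path. The climb comes out as a barrier of 20.3 kcal/mol in electronic energy above the minimum at the reactant end of the path at ωB97M-V/def2-TZVP//B3LYP-D3(BJ)/def2-SVP in the gas phase. The blind forecast of 21.0 kcal/mol for the barrier in electronic energy above the minimum at the reactant end of the path at ωB97M-V/def2-TZVP//B3LYP-D3(BJ)/def2-SVP in the gas phase came out 0.7 kcal/mol too high, which counts as a hit.

For the step as a whole, the calculation reports a -3.7 kcal/mol reaction energy in electronic energy between the minima at the two ends of the path at ωB97M-V/def2-TZVP//B3LYP-D3(BJ)/def2-SVP in the gas phase.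

Next comes the geometry of the new link. The finished ring has N3-N9 measuring 1.35 Å at the product end of the path. The distance to ask about is N3-N9 measuring 1.97 Å at the transition state. The forecast of 2.02 Å for N3-N9 came out 0.05 Å too long, which counts as a hit.

One convention comes in here: by bond order is meant the Wiberg bond order in the IAO basis, by charge the IAO charge, at B3LYP-D3(BJ)/def2-SVP. How far have the bonds come? The optimised structure carries N3-N9 with a bond order of 0.45 at the transition state, C1-N6 with a bond order of 1.19 and N5-N9 with a bond order of 2.09. N3-N9 stands at 37% of its change in bond order. Charges come next, with a charge of -0.31 e on N3 at the reactant end of the path set beside a charge of -0.18 e on N3 at the transition state. The azide terminus has a charge of -0.13 e on N9 at the reactant end of the path beside a charge of -0.07 e on N9 at the transition state. Along the path the bonds change in one stage. The blind forecast that the transition state would be central does not hold: the transition state is early.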